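The bonds that have to be broken in `N#CCC[C@:7]1([Cl:6])[N:4]=[N:5]1>>N#CCC[C:7][Cl:6].[N:4]#[N:5]` are C7-N4 and C7-N5, and the bond that has to be made triple is N4-N5, drawn double in the reactant. As drawn, from left to right, this step is a loss of dinitrogen from a diazirine to a carbene.

The reactant holds a three-membered ring of one carbon and two nitrogens. C7 is the ring carbon, and its four bonds as drawn go to N4, N5, Cl6 and a methylene carbon. N4 and N5 are joined to each other by the double bond of the ring, and each is joined to C7 by a single bond. Neither nitrogen bears a further substituent. Cl6 is the one halogen in the molecule, and it stands directly on the ring carbon. The methylene carbon on C7 is the start of a chain of two methylene groups, and that chain ends in a cyano group, whose carbon stands three bonds away from C7. C7 carries no hydrogen, and no formal charge is drawn on any atom of the reactant. With C7-N4 and C7-N5 broken, the ring is gone, and the two nitrogens leave as dinitrogen, a separate molecule in which N4 and N5 are joined by a triple bond. What is new on the other side is a two-coordinate C7: it bears Cl6 and the methylene chain, two bonds where the reactant had four. C7-Cl6 is drawn as a single bond on both sides, and the chain with its cyano group is drawn unchanged.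

Both barriers are electronic energies in the gas phase, counted from the reactant at its lowest located minimum, on geometries from B3LYP-D3(BJ)/def2-SVP. Between M06-2X/def2-TZVP and ωB97M-V/def2-TZVP this step's barrier moves by -2.3 kcal/mol: from 36.4 kcal/mol to 34.1 kcal/mol. Of its class 56 steps are computed alike: for them that move has a median of -2.1 kcal/mol, and eight of ten lie between -2.4 kcal/mol and -1.8 kcal/mol: this step lies inside that span. In eight of ten or more of these steps the class's median, added to the barrier at M06-2X/def2-TZVP, gave the barrier at ωB97M-V/def2-TZVP to within 0.3 kcal/mol: on a next step of the class computed alike allow for that much. This step's own sum, 34.3 kcal/mol, misses its barrier at ωB97M-V/def2-TZVP by 0.2 kcal/mol: within the allowance; with nothing added the two barriers lie 2.3 kcal/mol apart; this step is itself among the 56 steps counted.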